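The ring in which the bonds change can be traced on the reaction as drawn: `Br[C:8]([O:3][CH2:1][CH:6]=[CH2:4])=[CH2:5]>>Br[C:8](=[O:3])[CH2:5][CH2:4][CH:6]=[CH2:1]`. At the saddle point the six reacting atoms C5, C8, O3, C1, C6 and C4 form a ring, and its shape is a chair. In the reactant the same atoms make up an open chain. C8 carries the bromine, is doubly bonded to the methylene carbon C5 and is singly bonded to the oxygen O3. O3 is joined to the methylene carbon C1, C1 is joined to C6, and C6 is doubly bonded to the terminal methylene carbon C4. The two ends of this chain, C5 and C4, share no bond in the reactant, and these are the two atoms that must meet.

Going round the ring, each of its six links changes. C5-C4 forms. O3-C1 breaks. C8-O3 rises to a double bond, and C5-C8 drops to a single bond. C1-C6 rises to a double bond, and C6-C4 drops to a single bond. Reactant and product are therefore isomers: a carbon-oxygen link of the chain has been given up for a carbon-carbon link. The product is again an open chain. The bromine stays on C8, and the oxygen is now bound to C8 alone, as the carbonyl oxygen of an acid bromide. C5 and C4 are two methylene carbons in a row between C8 and C6, and C1 is now the terminal methylene carbon of the one remaining carbon-carbon double bond.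

No structure was relaxed in a solvent: each number there rests on single points at the gas-phase geometries and is set against the gas phase; energies are electronic, at B3LYP-D3(BJ)/def2-SVP, the barrier counted from the minimum at the reactant end of the path; 0.5 kcal/mol or less counts as about the same. The calculation gives this step a barrier of 16.9 kcal/mol in the gas phase. In acetonitrile the conductor-like model lowers the barrier by 1.5 kcal/mol and SMD lowers it by 1.9 kcal/mol. In toluene the conductor-like model lowers the barrier by 0.8 kcal/mol and SMD lowers it by 1.2 kcal/mol. In the conductor-like model the barrier comes out 0.7 kcal/mol lower in acetonitrile than in toluene. The charges are IAO charges. The labelled atoms are the six atoms of the chain as drawn, C5, C8, O3, C1, C6 and C4, and the bonds that change at them are these: C5-C4 forms, O3-C1 breaks, C8-O3 and C1-C6 each rise to a double bond, and C5-C8 and C6-C4 each drop to a single bond. The labelled atoms bear 0.11 e more charge, whatever its sign, at the transition state than at the reactant end of the path. In every 100 steps computed alike whose labelled atoms bear over 0.10 e more charge, signs aside, at the transition state, acetonitrile in the conductor-like model lowers the barrier in 64, raises it in 16 and leaves it about the same in 20: this step belongs to the 64 with the lower barrier; in SMD acetonitrile lowers this step's barrier.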